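`O=[c:6]1[o:9][c:5](-c2ccccc2)[n:8][n:1]1C(F)(F)F`

C5-O9 and N1-C6 are the two bonds to break in `O=[c:6]1[o:9][c:5](-c2ccccc2)[n:8][n:1]1C(F)(F)F>>O=[C:6]=[O:9].FC(F)(F)[N-:1][N+:8]#[C:5]c1ccccc1`, and no bond forms between atoms that start apart.

The step drawn here, read from left to right, is a loss of carbon dioxide from a 1,3,4-oxadiazol-2(3H)-one to a nitrile imine.

Reactant for my notes: `O=[c:6]1[o:9][c:5](-c2ccccc2)[n:8][n:1]1C(F)(F)F` is a five-membered ring that runs C6, O9, C5, N8, N1 and is joined back to C6. C6 is the ring carbonyl carbon: it carries an exocyclic oxygen, which has no label, and it is bonded to O9 and N1 in the ring. C5 carries the phenyl group and is bonded to O9 and N8. N1 carries the trifluoromethyl group and is bonded to N8 and C6. N8 has no substituent, and O9 is the ring oxygen. None of the five ring atoms bears a hydrogen. Drawn with localised bonds, C5-N8 is the double bond of the ring, while C6-O9 and N1-C6 are single.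

Cutting C5-O9 and N1-C6 divides the ring into two fragments: C6 and O9 with the exocyclic oxygen on one side, and C5, N8 and N1 with their substituents on the other. The first fragment is `O=[C:6]=[O:9]`, carbon dioxide: C6-O9 rises to a double bond, and C6 now bears two doubly bonded oxygens and nothing else. The second fragment is the open chain `FC(F)(F)[N-:1][N+:8]#[C:5]c1ccccc1`: C5-N8 rises to a triple bond, N8 now bears a formal positive charge, and N1 bears a formal negative charge. C5 still bears the phenyl group, N1 still bears the trifluoromethyl group, and N1 and N8 stay bonded to each other.

Counted from the reactant at its lowest located minimum; in this class one molecule passes through the saddle point; all at B3LYP-D3(BJ)/def2-SVP in the gas phase, the geometries and harmonic frequencies too. Zero-point energy is what a molecule's vibrations keep at absolute zero; a barrier takes in its change from starting point to saddle point. The barrier goes from 49.6 kcal/mol in electronic energy to 46.6 kcal/mol with zero-point energy: by -3.0 kcal/mol. Four in five of 83 counted reactions of the class show a correction from -3.6 kcal/mol to -3.0 kcal/mol, median -3.3 kcal/mol. A margin of 0.3 kcal/mol around the electronic barrier less 3.3 kcal/mol took in at least four in five of these reactions: keep it for a further reaction. What the median correction gives here, 46.3 kcal/mol, misses the computed 46.6 kcal/mol by 0.3 kcal/mol: inside the margin.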